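`C[S@@+:3]([CH2:6][CH:5]=[CH2:9])[CH-:2]C#N`

C9-C2 forms and C6-S3 breaks in this reaction: `C[S@@+:3]([CH2:6][CH:5]=[CH2:9])[CH-:2]C#N>>C[S:3][C@H:2](C#N)[CH2:9][CH:5]=[CH2:6]`

The step drawn here, read from left to right, is a [2,3]-sigmatropic rearrangement of an allylic sulfonium or ammonium ylide.

What is the reactant? It is one molecule built around S3, a sulfur atom with a formal positive charge, drawn as a stereocentre and bonded to three carbon groups. One of these is a methyl group. The second is an allyl group, bound to S3 through its methylene carbon C6; C5 is its middle carbon, and C9 is its terminal methylene carbon, joined to C5 by a double bond. The third is C2, a carbon with a formal negative charge, which bears one hydrogen and a cyano group.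

Which atoms have to meet? The chain runs C2, S3, C6, C5, C9, and the two carbons at its ends are C2 and C9. They have no bond to each other in the reactant. The methyl group and the cyano group stand outside this chain.

What changes along the chain? C9-C2 forms, linking the charged carbon to the terminal carbon of the double bond. C6-S3 breaks, and the allyl group loses its link to sulfur at C6. C5-C6 rises to a double bond, and C9-C5 drops to a single bond.

What is new in the product? It has a new carbon-carbon bond, C9-C2, and a terminal double bond, C5-C6. C2 now bears a hydrogen, the cyano group, S3 and C9, and is drawn as a stereocentre. S3 now bears the methyl group and C2. Both formal charges are gone, and the product is a neutral molecule.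

The geometries come from B3LYP-D3(BJ)/def2-SVP; the barriers, electronic energies in the gas phase, count from the reactant at its lowest located minimum.

The barrier of this step: 5.7 kcal/mol at B3LYP-D3(BJ)/def2-SVP; 14.7 kcal/mol at ωB97M-V/def2-TZVP; the move, +9.0 kcal/mol.

The 31 steps of its class computed alike show +6.3 kcal/mol in the median for that change, eight of ten between +4.0 kcal/mol and +8.8 kcal/mol: this step lies over the upper end of that span.

In eight of ten or more of these steps the class's median, added to the barrier at B3LYP-D3(BJ)/def2-SVP, gave the barrier at ωB97M-V/def2-TZVP to within 2.5 kcal/mol: on a next step of the class computed alike allow for that much.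

This step's own sum, 12.0 kcal/mol, misses its barrier at ωB97M-V/def2-TZVP by 2.7 kcal/mol: more than the allowance; without the median added the miss is 9.0 kcal/mol; this step is one of the 31 steps counted.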